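What the forecaster could see were the two drawn molecules, the bonds that change, and the level and medium of the calculation to come. What it could not see was any computed number: no energy, no distance, no bond order. The case itself is quickly described: partner A is `CN(C)C(=O)[CH:4]=[N+:8]=[N-:2]`, which bears N2, C4 and N8, and partner B is `[CH:5]#[C:7]C(F)(F)F`, which bears C5 and C7. In partner A the carbon C4 carries the dimethylamide group and is joined to N8, which in turn is joined to the terminal N2. In partner B the carbon C7 carries the trifluoromethyl group, and C5 carries only a hydrogen. The product `CN(C)C(=O)[C@H:4]1[CH:5]=[C:7](C(F)(F)F)[N:2]=[N:8]1` holds a ring of five atoms. Two bonds form, C4-C5 and N2-C7, and the reacting atoms make up a ring of five atoms at the transition state, where the amide carbonyl group is s-trans to the C4-N8 double bond.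

From these structures the forecaster reasoned that the ring would close in one transition state with both new bonds forming in it, though to unequal extents. It reasoned that C4 would carry the nucleophilic character of partner A, and that the dimethylamide group would temper it only moderately. The forecaster thought that the trifluoromethyl group would draw electron density out of the triple bond, so that C5 should be the more electrophilic carbon of partner B. The forecaster concluded that the C4-C5 contact should be the shorter of the two at the transition state, and that N2-C7 should stay longer. As to the height of the climb, the forecaster judged that the electronic matching of the partners would be good. It expected a further contribution to the barrier from the stabilisation of the complex from which the barrier is counted. Finally, the forecaster argued that both contacts would still be long at the transition state, so that the structure should lie on the early side of the path.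

The geometry comes before the energies. The optimised saddle point has a single imaginary frequency of 457i cm-1, and it shows a C4-C5 distance of 2.20 Å at the transition state. On this distance, the forecast of 2.22 Å for C4-C5 is 0.02 Å longer than the calculated value and counts as a hit. The other new contact appears in the same structure with an N2-C7 distance of 2.31 Å. The forecast of 2.60 Å for N2-C7 is 0.29 Å longer than the calculated value. For scale, the two bonds end at a C4-C5 distance of 1.49 Å at the product end of the path and an N2-C7 distance of 1.43 Å.

How far the bonding has come at this point is a question for the bond orders, and a convention is needed for them: charges are IAO charges and bond orders are Wiberg bond orders in the IAO basis, at B3LYP-D3(BJ)/def2-SVP. In the calculation, C4-C5 has covered 31% of the way to its product bond order at the transition state, and N2-C7 has covered 22% of the way to its product bond order. The average is given as well: the two forming bonds have made 27% of their change in bond order on average. Concerning the position of the saddle point on the path, the blind forecast that the transition state would be early holds: this is an early transition state.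

The energies remain, and they too need a convention: energies are given in electronic energy at B3LYP-D3(BJ)/def2-TZVP//B3LYP-D3(BJ)/def2-SVP in the gas phase, unless something else is named, and a barrier is counted from the complex of the two partners. At the far end of the path, the ring closure comes with a reaction energy in electronic energy between the minima at the two ends of the path at B3LYP-D3(BJ)/def2-TZVP//B3LYP-D3(BJ)/def2-SVP in the gas phase that comes to -43.2 kcal/mol. The calculation also gives a barrier of 11.2 kcal/mol in electronic energy above the separated molecules at B3LYP-D3(BJ)/def2-SVP in the gas phase. The climb from the complex comes out as a barrier of 17.7 kcal/mol in electronic energy above the complex of the two partners at B3LYP-D3(BJ)/def2-TZVP//B3LYP-D3(BJ)/def2-SVP in the gas phase. For this quantity, the blind forecast of 17.0 kcal/mol for the barrier in electronic energy above the complex of the two partners at B3LYP-D3(BJ)/def2-TZVP//B3LYP-D3(BJ)/def2-SVP in the gas phase lies 0.7 kcal/mol under the calculated value and counts as a hit. For steps of this kind the more reliable ωB97M-V/def2-TZVP puts the reaction energy about 8 kcal/mol lower than B3LYP-D3(BJ)/def2-TZVP does, which would make it about -51 kcal/mol for this step. ωB97M-V/def2-TZVP also gives this step a barrier of 18.9 kcal/mol above the complex of the two partners.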